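Where along its path does the saddle point of `COC(=O)C[C:8](=[O:5])[CH:9]=[C:1]=[O:4].C[C:6]#[CH:3]>>COC(=O)C[c:8]1[o:5][c:6](C)[cH:3][c:1](=[O:4])[cH:9]1` lie, how does that position go with the reaction energy within its class and from class to class, and does this step go with its class?

Two bonds have to be made, O5-C6 and C1-C3, and none is marked to break. The oxygen O5 of one reactant joins the carbon C6 of the other, and the ketene carbon C1 joins the alkyne carbon C3. One reactant, `COC(=O)C[C:8](=[O:5])[CH:9]=[C:1]=[O:4]`, is an open chain with a methyl ester at one end. In the middle of the chain stands a ketone, in which C8 is double-bonded to O5. The other end is the ketene: C9 carries one hydrogen and is double-bonded to C1, and C1 is double-bonded to O4. The other reactant, `[CH:3]#[C:6]C`, is propyne: C6 bears the methyl group, C3 bears a hydrogen, and a triple bond joins the two. The product, `COC(=O)Cc1cc(=O)cc(C)o1`, has a six-membered ring with one oxygen and five carbons.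

As drawn, from left to right, this step is a [4+2] cycloaddition of an alpha-oxoketene with an alkyne to a 4H-pyran-4-one.

Going round the new ring from its oxygen, the atoms run O5, C6, C3, C1, C9, C8 and back to O5. C6 and C3 come from the alkyne, and the four others come from the ketene chain. The groups at the reacting atoms stay as drawn: C6 keeps its methyl group, C3 its hydrogen and C9 its hydrogen. C8 keeps its methylene, which links it to the ester group outside the ring. The ester group and the methylene take no part in the bond changes as drawn. C1 bears O4, and C1-O4 is drawn as a double bond in both the reactant and the product. O5 carries no group of its own: the ketone oxygen of the chain becomes the ring oxygen, bound to C8 and C6. With the ring of the product drawn in localised bonds, the neighbours of the new bonds change as well. O5-C8 drops to a single bond. C8-C9 rises to a double bond. C9-C1 drops to a single bond. C6-C3, a triple bond in the alkyne, is a double bond in the product.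

At B3LYP-D3(BJ)/def2-SVP in the gas phase: electronic energies, counted from the complex of the two partners; a bond's progress is the share made of its change in Wiberg bond order between the path's two ends. The barrier comes to 19.0 kcal/mol, the reaction energy to -54.9 kcal/mol. At the saddle point O5-C6 measures 2.33 Å (bond order 0.13) and C1-C3 measures 1.99 Å (bond order 0.39). 24%: so far, on the mean, the two forming bonds have come at the saddle point; over 292 steps of the class, computed alike, the median is 24%, and the middle eight tenths run from 15% to 27%: this step lies inside that span. Of these steps the half with a reaction energy of -58.4 kcal/mol or under has its saddle points at a median of 23%, the other half at 25%: in this class the bonds have come less far at the saddle points of the more downhill steps; this step is of the less downhill half. Beside two other classes computed alike, from the most downhill on, each with its median reaction energy and the median of how far the bonds have come at its saddle points: this step's class, 292 steps: -58.4 kcal/mol, 24%; a [4+2] cycloaddition of an alpha-oxoketene with a carbonyl compound to a 1,3-dioxin-4-one, 179 steps: -23.6 kcal/mol, 23%; a [1,5]-sigmatropic shift of an acyl group around a cyclopentadiene ring, 184 steps: -2.7 kcal/mol, 49%. Of every 100 steps of this step's class 0 have the bond in O5-C6's place further along at the saddle point, 65 the one in C1-C3's place, and in 35 the two are level or no call can be made; in this step C1-C3 is the further along. Within 9 points of the median of this step's class: there lie eight of ten or more of its steps, and so much a next step of the class has to allow for; less far the more downhill that next step is.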